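On seeing the structures, the forecaster thought of a ring that opens by splitting a single bond unevenly. The reactant `C[C:8]1=[CH:4][C:9](O)(O)[NH:7][NH:1]1` is a ring of five atoms. In it N7 is joined to N1, C8 carries a methyl group and is drawn with a double bond to C4, and C9 carries two hydroxyl groups and is bonded to both C4 and N7. The product `[H]/[N:7]=[NH+:1]\[C:8](C)=[CH:4]/[C-:9](O)O` is an open chain. C9-N7 breaks, and every hydrogen stays on the atom that held it in the ring. As drawn, N1 then bears a positive formal charge and C9 a negative one, and N7-N1 rises to a double bond.

The forecaster reasoned that an open chain with separated charges should lie well above the closed ring when no surroundings are there to steady the charges. It reasoned that the two hydroxyl groups would give the negative carbon only limited help, and that the main relief would come from spreading the negative charge along the carbon chain toward the positive nitrogen. The forecaster judged that the lone pair on N7 and the methyl group on C8 would help as well, but that they would not make the opening cheap. From a costly product the forecaster inferred that the transition state should look like the product, with the breaking bond stretched beyond a normal single bond and the charges largely developed. The barrier was expected to be of the order of the cost of making the charged chain from the neutral ring.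

The geometry comes before any energy. According to the calculation, the path has a single stage, and the saddle point carries a single imaginary frequency of 301i cm-1. The reacting atoms form a ring of five atoms there. The calculation gives C9-N7 measuring 1.48 Å at the reactant end of the path and C9-N7 measuring 2.45 Å at the transition state. For the electronic side a convention is needed: by bond order is meant the Wiberg bond order in the IAO basis, by charge the IAO charge, at B3LYP-D3(BJ)/def2-SVP. The calculation finds a bond order of 0.32 for C9-N7 at the transition state, and C9-N7 has covered 71% of the way to its product bond order. The neighbouring bonds take part too, with a bond order of 1.33 for C9-C4, a bond order of 1.20 for N7-N1 and a bond order of 1.39 for C8-C4. The charges at the two ends of the breaking bond tell where the electrons go. On the carbon the calculation gives 0.48 e on C9 at the reactant end of the path and 0.39 e on C9 at the transition state. On the nitrogen it gives -0.36 e on N7 at the reactant end of the path and -0.55 e on N7 at the transition state.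

The remaining question is what the opening costs, and here a second convention applies: unless something else is named, an energy here is an electronic energy at ωB97M-V/def2-TZVP on geometries from B3LYP-D3(BJ)/def2-SVP in the gas phase, and a barrier is counted from the minimum at the reactant end of the path. The calculation gives a 48.6 kcal/mol barrier in electronic energy above the minimum at the reactant end of the path at ωB97M-V/def2-TZVP//B3LYP-D3(BJ)/def2-SVP in the gas phase. The open chain is reached with a reaction energy of 35.6 kcal/mol in electronic energy between the minima at the two ends of the path at ωB97M-V/def2-TZVP//B3LYP-D3(BJ)/def2-SVP in the gas phase. How the choice of functional bears on the climb is also on hand: on this one geometry the barrier in electronic energy above the minimum at the reactant end of the path in the gas phase comes to 39.3 kcal/mol at B3LYP-D3(BJ)/def2-SVP, 47.7 kcal/mol at M06-2X/def2-TZVP and 48.6 kcal/mol at ωB97M-V/def2-TZVP.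

The forecast can now be set beside these results, item by item. On the position of the saddle point along the path: the blind forecast that the transition state would be late holds: the transition state is late. On the length of the breaking bond: the blind forecast of 2.25 Å for C9-N7 at the transition state came out 0.20 Å too short. On the height of the climb: the blind forecast of 39.0 kcal/mol for the barrier in electronic energy above the minimum at the reactant end of the path at ωB97M-V/def2-TZVP//B3LYP-D3(BJ)/def2-SVP in the gas phase came out 9.6 kcal/mol too low.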